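`C[C:6]1=[CH:8]C[CH:5]=[CH:9]1.O=C[C:1](Br)=[CH2:3]`

What does exchanging the methyl group on C6 of the ring diene for a chlorine do to the barrier of its cycloaddition with `[CH2:3]=[C:1](Br)C=O`?

The two dienes are `C[C:6]1=[CH:8]C[CH:5]=[CH:9]1` for the methyl member and `Cl[C:6]1=[CH:8]C[CH:5]=[CH:9]1` for the chloro member. In each ring the varied group stands on C6, which is bonded to C8 and C9 and forms no new bond to the partner. C8 and C5 are the two ends of the diene, joined through the ring methylene. In the partner, C1 bears the bromine and the aldehyde group, while C3 is a bare methylene end. Two bonds form, C8-C1 and C5-C3. C6-C9 rises to a double bond, while C8-C6, C9-C5 and C1-C3 drop to single bonds. The varied group sits next to C8, an atom that gains a bond.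

The forecaster reasoned that electrons would flow from the diene into the empty orbital of the aldehyde-bearing alkene. It reasoned that a methyl group on C6 would be a mild donor and would push the filled orbital of the diene up. That should narrow the gap to the alkene and lower the barrier. The forecaster thought that a chlorine on the same carbon would be ambiguous. Its lone pair could donate into the diene, but its inductive withdrawal should pull the filled orbital down. The forecaster concluded that the chlorinated diene would be at best neutral toward the alkene. It expected the methyl member to have the lower barrier, and it guessed a figure for the gap.

The level is ωB97M-V/def2-TZVP//B3LYP-D3(BJ)/def2-SVP in the gas phase and the energies are given in electronic energy, unless something else is named; a barrier is counted from the separated molecules. On the ordering of the two members, the blind forecast that the methyl member would have the lower barrier holds: the barrier in electronic energy above the separated molecules at ωB97M-V/def2-TZVP//B3LYP-D3(BJ)/def2-SVP in the gas phase for the methyl member, 10.5 kcal/mol, is lower than that for the chloro member, 12.1 kcal/mol. With chlorine on C6, the barrier in electronic energy above the separated molecules at ωB97M-V/def2-TZVP//B3LYP-D3(BJ)/def2-SVP in the gas phase of the chloro member lies 1.6 kcal/mol above that of the methyl member. The size of the gap is the remaining point: the blind forecast of 1.5 kcal/mol for the gap by which the methyl member would lie below the other, both barriers taken in electronic energy above the separated molecules at ωB97M-V/def2-TZVP//B3LYP-D3(BJ)/def2-SVP in the gas phase, came out 0.1 kcal/mol too small, which counts as a hit.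

Now the transition states. The bond orders are of Wiberg's kind, in the IAO basis and the charges are IAO charges, at B3LYP-D3(BJ)/def2-SVP. Each transition state is exo, with the aldehyde carbonyl s-cis to the reacting C1-C3 double bond, and its reacting atoms form a ring of six atoms. The forming bond next to the varied group is C8-C1, and its partner at the other end of the diene is C5-C3. C5-C3 is further along than C8-C1 at the transition state of the methyl member, and C5-C3 is further along than C8-C1 at the transition state of the chloro member. How far along the path do the two saddle points stand? The transition state is early in both members. The two members are about the same in the mean share of their change in bond order that the two forming bonds have made, the charge on C8, the charge on C5, the charge on C1, the charge on C3 and the synchronicity, all at the transition state.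

The step ends in the bridged ring products, `CC1=C[C@@H]2C[C@H]1[C@@](Br)(C=O)C2` for the methyl member and `O=C[C@]1(Br)C[C@H]2C=C(Cl)[C@@H]1C2` for the chloro member. For this end of the path, the reaction energy in electronic energy between the separate, relaxed molecules of the two sides at ωB97M-V/def2-TZVP//B3LYP-D3(BJ)/def2-SVP in the gas phase for the chloro member, -31.5 kcal/mol, is higher than that for the methyl member, -32.7 kcal/mol. Last, the barrier in electronic energy above the separated molecules at B3LYP-D3(BJ)/def2-SVP in the gas phase for the methyl member, 2.9 kcal/mol, is lower than that for the chloro member, 4.4 kcal/mol.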